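`C/[N:8]=[CH:1]/[C:5]([N+](=O)[O-])=[CH:2]\[O:7][C:6](C)=O>>C[N:8](/[CH:1]=[C:5](/[N+](=O)[O-])[CH:2]=[O:7])[C:6](C)=O`

`CC(C)O[C:5](/[CH:1]=[N:8]/C)=[CH:2]/[O:7][C:6](C)=O>>CC(C)O/[C:5](=[CH:1]/[N:8](C)[C:6](C)=O)[CH:2]=[O:7]`

Each of the two reactions drawn here, read from left to right, is a 1,5-shift of an acyl group from oxygen to nitrogen.

The two structures differ in the group on C5: a nitro group in the nitro member, an isopropoxy group, bound through its oxygen, in the isopropoxy member. Everything else is common to both reactants. Each holds a chain in which N8 is double-bonded to C1, C1 is single-bonded to C5, and C5 is double-bonded to C2. N8 carries a methyl group, C1 and C2 each carry one hydrogen, and C2 bears O7, the oxygen of an acetate ester whose carbonyl carbon is C6. In both reactions the acetyl group passes from oxygen to nitrogen: the new bond N8-C6 forms, and O7-C6 breaks. The chain changes too: C1-C5 rises to a double bond, C2-O7 rises to a double bond, N8-C1 drops to a single bond and C5-C2 drops to a single bond. The varied group is attached to neither N8, O7 nor C6; the carbon bearing it, C5, stands in the middle of the chain, bonded to C1 and C2, the atoms that carry N8 and O7. Each product is an amide at N8, with methyl, acetyl and C1 on nitrogen; C2 is an aldehyde carbon, and C5 keeps the varied group.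

At 1.0 kcal/mol or less a gap counts as too close to call; either member's barrier starts from the reactant at its lowest located minimum; the energies at both levels rest on the geometries optimised at B3LYP-D3(BJ)/def2-SVP; every barrier below is an electronic energy in the gas phase. At B3LYP-D3(BJ)/def2-SVP the calculation gives 5.0 kcal/mol for the nitro member and 14.3 kcal/mol for the isopropoxy member; the gap is 9.3 kcal/mol, and the lower barrier is the nitro member's. At ωB97M-V/def2-TZVP, the nitro member has a barrier of 7.9 kcal/mol and the isopropoxy member one of 16.0 kcal/mol, a gap of 8.1 kcal/mol with the nitro member as the lower. The nitro member's barrier moves by +2.9 kcal/mol from B3LYP-D3(BJ)/def2-SVP to ωB97M-V/def2-TZVP, the isopropoxy member's by +1.7 kcal/mol; taken as the isopropoxy member's barrier less the nitro member's, the gap is +9.3 kcal/mol at B3LYP-D3(BJ)/def2-SVP and +8.1 kcal/mol at ωB97M-V/def2-TZVP, a move of 1.2 kcal/mol. Across 171 counted pairs of 150 reactions in this class, a single barrier moves by a median of 2.8 kcal/mol, the gap of a pair by a median of 0.5 kcal/mol, signs left aside; eight of ten gaps stay within 1.2 kcal/mol; the order that is called at B3LYP-D3(BJ)/def2-SVP, in 104 pairs, stands at ωB97M-V/def2-TZVP in 94, is turned round in none and is too close to call in 10; the count takes in this pair too. With a further pair of the class in view, what the gap is at B3LYP-D3(BJ)/def2-SVP serves as the estimate at ωB97M-V/def2-TZVP, and eight of ten stay within 1.2 kcal/mol of that; a single barrier is another matter: its median move, 2.8 kcal/mol, is at least twice the gap's, 0.5 kcal/mol; the 1.2 kcal/mol comes from the spread of the gaps' moves and says nothing of the error of either level. This pair's own move of the gap, 1.2 kcal/mol, lies within the 1.2 kcal/mol that covers eight cases of ten; the nitro member has the lower barrier at B3LYP-D3(BJ)/def2-SVP and at ωB97M-V/def2-TZVP alike: the order holds.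

How often such an estimate holds was counted on some computed cases of the class; for further cases it may hold less often.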